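The question: how does the step `COC(OC)[C:1]1=[CH:9][C@@H:2](C)[N:7]=[N:8][CH2:4]1>>COC(OC)[C:1](/[CH:9]=[CH:2]\C)=[CH2:4].[N:7]#[N:8]` run along its path, which bonds change, in what order, and where does its transition state lie?

The reactant is a six-membered ring. Going round it, the ring atoms are C1, C9, C2, N7, N8 and C4. C1 carries the dimethoxymethyl group, a carbon with two methoxy groups and one hydrogen. C1 is joined to C9 by a double bond, and C9 carries one hydrogen. C2 stands next to C9, holds a methyl group and one hydrogen, has its configuration drawn, and is bonded to N7. C4 is a methylene carbon between C1 and N8. N7 and N8 are joined to each other by a double bond, and each has one carbon neighbour in the ring. The two carbons bonded to nitrogen differ as drawn: the methyl group sits on C2, two hydrogens sit on C4, and the dimethoxymethyl group sits on C1, the neighbour of C4.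

On the right of the arrow stand dinitrogen and an open chain that runs C4, C1, C9, C2, with C4 as a terminal methylene. The dimethoxymethyl group remains on C1 and the methyl group on C2.

Reading the two sides against each other gives the list of changes. C2-N7 and C4-N8 break. C2-C9 rises to a double bond, and so does C1-C4. C9-C1 drops to a single bond. N8-N7 rises to a triple bond. As drawn, from left to right, this step is a retro-Diels-Alder loss of dinitrogen from a 3,6-dihydropyridazine to a diene.

Three things are open. Where on the path does the transition state lie? How high is the barrier? And do C2-N7 and C4-N8 change together or one after the other, given that the carbons they start from carry different groups?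

Unless something else is named, an energy here is an electronic energy at B3LYP-D3(BJ)/def2-SVP in the gas phase, and a barrier is counted from the minimum at the reactant end of the path. The charges are IAO charges and the bond orders are of Wiberg's kind, in the IAO basis.

The two bonds to watch are C2-N7 and C4-N8, the ones that break. In the calculation, at 3% of the stretch of the path in which the bonds change the electronic energy at B3LYP-D3(BJ)/def2-SVP in the gas phase is 3.9 kcal/mol above the minimum at the reactant end of the path, with C2-N7 at 1.57 Å (bond order 0.88), C4-N8 at 1.56 Å (0.90). The next place to look is the top of the climb, with the same two bonds as the ones to read. Here, at 32% of that stretch the energy is 12.7 kcal/mol, with C2-N7 at 1.86 Å (bond order 0.55), C4-N8 at 1.84 Å (0.58). The point at 32% of that stretch is not the path's end: its energy stands 44.2 kcal/mol above the minimum at the product end of the path. The calculation gives a reaction energy in electronic energy between the minima at the two ends of the path at B3LYP-D3(BJ)/def2-SVP in the gas phase that comes to -31.5 kcal/mol.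

Where, then, does the transition state lie? The transition state lies at 32% of the stretch of the path in which the bonds change. Judged by how far the bond changes have come, the transition state is central.

How high is the barrier? The step has a barrier in electronic energy above the minimum at the reactant end of the path at B3LYP-D3(BJ)/def2-SVP in the gas phase that comes to 12.7 kcal/mol. Beside it stands a barrier in electronic energy above the minimum at the reactant end of the path at ωB97M-V/def2-TZVP//B3LYP-D3(BJ)/def2-SVP in the gas phase that comes to 16.4 kcal/mol.

And what of the order of the two breaking bonds? Along the path C2-N7 and C4-N8 change together. C2-N7 reaches half of its change at 38% of the stretch of the path in which the bonds change, and C4-N8 reaches half of its change at 38% of that stretch. At the transition state, C2-N7 and C4-N8 are about equally far along. Along the path the bonds change in one stage.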